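`F/[CH:9]=[CH:7]/[CH:3]=[CH2:8].N#C/[CH:4]=[CH:6]/C#N`

Six carbon atoms make up the ring in which the bonds change: C8, C3, C7 and C9 of the fluorinated diene `C=C/C=C/F`, and C4 and C6 of the dinitrile `N#C/C=C/C#N`. In labelled form the step is `F/[CH:9]=[CH:7]/[CH:3]=[CH2:8].N#C/[CH:4]=[CH:6]/C#N>>N#C[C@@H:4]1[CH2:8][CH:3]=[CH:7][C@@H:9](F)[C@H:6]1C#N`. Two bonds form. C8-C4 forms between the methylene end of the diene and one alkene carbon of its partner, and C9-C6 forms between the fluorine-bearing carbon and the other alkene carbon. Inside the diene, C3-C7 rises to a double bond, while C8-C3 drops to a single bond and C7-C9 drops to a single bond. In the dinitrile, C4-C6 drops to a single bond. The product `N#C[C@@H:6]1[C@H:9](F)[CH:7]=[CH:3][CH2:8][C@H:4]1C#N` is a cyclohexene that carries the fluorine atom on C9 and a cyano group on each of C4 and C6.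

How high does the saddle point of this ring closure lie, and from which starting point is that height counted? A convention is needed here: barriers are counted from the separated molecules; unless something else is named they are given in electronic energy, in the gas phase, at ωB97M-V/def2-TZVP//B3LYP-D3(BJ)/def2-SVP. With this convention the calculation gives a 16.7 kcal/mol barrier in electronic energy above the separated molecules at ωB97M-V/def2-TZVP//B3LYP-D3(BJ)/def2-SVP in the gas phase.

The two molecules can also meet in a complex on the way to the saddle point, and this complex is a second starting point. From there the same saddle point shows a 19.1 kcal/mol barrier in electronic energy above the complex of the two partners at ωB97M-V/def2-TZVP//B3LYP-D3(BJ)/def2-SVP in the gas phase. How far apart do the two zeros lie at the level of the geometry itself? In the optimised structures, counted from the complex of the two partners the barrier in electronic energy at B3LYP-D3(BJ)/def2-SVP in the gas phase is 4.2 kcal/mol higher than counted from the separated molecules. The depth of the complex is no sharp number here: in a double-zeta basis close partners borrow each other's basis functions, and that lowers both the complex and the transition state by a few kcal/mol against the separated molecules.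

What do other levels give for the same geometries? Set side by side, the barrier in electronic energy above the separated molecules in the gas phase, always with the saddle point and the minima on both sides as optimised at B3LYP-D3(BJ)/def2-SVP, comes to 11.1 kcal/mol at B3LYP-D3(BJ)/def2-SVP, 10.4 kcal/mol at B3LYP-D3(BJ)/6-31G(d), 14.3 kcal/mol at B3LYP-D3(BJ)/def2-TZVP and 16.7 kcal/mol at ωB97M-V/def2-TZVP. Each level can then be held against that of the geometry. For the other double-zeta basis, in electronic energy in the gas phase, the change from B3LYP-D3(BJ)/def2-SVP to B3LYP-D3(BJ)/6-31G(d)//B3LYP-D3(BJ)/def2-SVP moves the barrier, counted from the separated molecules, by 0.7 kcal/mol, which counts as about the same. For the triple-zeta basis with the same functional, in electronic energy in the gas phase, the change from B3LYP-D3(BJ)/def2-SVP to B3LYP-D3(BJ)/def2-TZVP//B3LYP-D3(BJ)/def2-SVP raises the barrier, counted from the separated molecules, by 3.3 kcal/mol.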